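As drawn, the diene `Br/[CH:2]=[CH:5]/[CH:4]=[CH2:9]` bears a bromine atom on its terminal carbon C2, and its other terminus, C9, is a bare methylene end. In the alkyne `O=[N+]([O-])[C:1]#[C:6]C(F)(F)F`, C1 bears the nitro group and C6 bears the trifluoromethyl group. Either end of the diene can meet either end of the alkyne, and this gives a fork with two branches.

The meta path joins C9 to C1 and C2 to C6: `Br/[CH:2]=[CH:5]/[CH:4]=[CH2:9].O=[N+]([O-])[C:1]#[C:6]C(F)(F)F>>O=[N+]([O-])[C:1]1=[C:6](C(F)(F)F)[C@H:2](Br)[CH:5]=[CH:4][CH2:9]1`. The ortho path joins C9 to C6 and C2 to C1: `Br/[CH:2]=[CH:5]/[CH:4]=[CH2:9].O=[N+]([O-])[C:1]#[C:6]C(F)(F)F>>O=[N+]([O-])[C:1]1=[C:6](C(F)(F)F)[CH2:9][CH:4]=[CH:5][C@H:2]1Br`. On each path two bonds form and the product holds a ring of six atoms. In that ring C4-C5 rises to a double bond, C9-C4 and C5-C2 drop to single bonds, and C1-C6 goes from triple to double. The products differ in what stands beside the bromine-bearing carbon: in the meta product C2 is bonded to C6, the carbon with the trifluoromethyl group, and in the ortho product C2 is bonded to C1, the carbon with the nitro group.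

The forecaster reasoned that bromine at C2 would act as a weak donor and would concentrate nucleophilic character at the far terminus C9. The forecaster argued that the nitro group would make C6 the most electrophilic alkyne carbon, because attack there would build negative charge on C1. It thought, probably mistakenly, that the trifluoromethyl group on C6 would only sharpen this polarization; that group tends to polarize the alkyne the opposite way. The forecaster expected that pairing C9 with C6 would give the ortho path the lower barrier. The forecaster judged that a mild repulsion between bromine and the nitro group would keep the preference in check.

Energies are given in electronic energy at ωB97M-V/def2-TZVP//B3LYP-D3(BJ)/def2-SVP in the gas phase and a barrier is counted from the separated molecules, unless something else is named. On the order of the two paths, the blind forecast that the ortho path would have the lower barrier holds: the barrier in electronic energy above the separated molecules at ωB97M-V/def2-TZVP//B3LYP-D3(BJ)/def2-SVP in the gas phase on the ortho path, 9.7 kcal/mol, is lower than that on the meta path, 11.6 kcal/mol. The blind forecast of 1.5 kcal/mol for the gap by which the ortho path would lie below the other, both barriers taken in electronic energy above the separated molecules at ωB97M-V/def2-TZVP//B3LYP-D3(BJ)/def2-SVP in the gas phase, came out 0.4 kcal/mol too small, which counts as a hit.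

The ortho path is favoured over the meta path, of the paths computed: the barrier in electronic energy above the separated molecules at ωB97M-V/def2-TZVP//B3LYP-D3(BJ)/def2-SVP in the gas phase of the meta path lies 1.9 kcal/mol above that of the ortho path. Turning from the saddle points to the products, the reaction energy in electronic energy between the separate, relaxed molecules of the two sides at ωB97M-V/def2-TZVP//B3LYP-D3(BJ)/def2-SVP in the gas phase on the ortho path, -85.0 kcal/mol, and that on the meta path, -84.7 kcal/mol, are about the same.

A comparison of the two transition states needs a measure of bonding and of charge. The charges are IAO charges and the bond orders are of Wiberg's kind, in the IAO basis, at B3LYP-D3(BJ)/def2-SVP. The transition state is early in both paths. The two paths are about the same in the mean share of their change in bond order that the two forming bonds have made, the charge on C9 and the charge on C2, all at the transition state.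

One measure does separate the two structures: the synchronicity at the meta transition state, 0.77, is larger than that at the ortho transition state, 0.62. The alkyne carbons offer a further contrast. On these two atoms the calculation places -0.08 e on C6 at the ortho transition state beside 0.01 e on C1. The meta path shows -0.10 e on C6 at the meta transition state beside 0.02 e on C1.

The barriers can also be read at the level of the geometries: the barrier in electronic energy above the separated molecules at B3LYP-D3(BJ)/def2-SVP in the gas phase on the ortho path, 3.3 kcal/mol, is lower than that on the meta path, 5.7 kcal/mol.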